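The forecaster saw two drawn molecules, the product, the list of bonds that change, and the method. It saw no geometry, no energy and no bond order.

What do the drawings say? The reaction is `C=CC[N+:7](=[CH2:8])[O-:9].CO/[CH:1]=[CH:3]/C>>C=CC[N:7]1[CH2:8][C@@H:3](C)[C@H:1](OC)[O:9]1`. For the names used from here on, partner A is `C=CC[N+:7](=[CH2:8])[O-:9]`, which bears N7, C8 and O9, and partner B is `C/[CH:3]=[CH:1]/OC`, which bears C1 and C3. In partner A the nitrogen N7 carries a formal positive charge, an allyl group, a double bond to the methylene carbon C8 and a single bond to the negatively charged O9. In partner B the carbon C1 carries a methoxy group, and its doubly bonded neighbour C3 carries a methyl group. The product `C=CC[N:7]1[CH2:8][C@@H:3](C)[C@H:1](OC)[O:9]1` holds a ring of five atoms. To reach it, C8-C3 forms and O9-C1 forms. The bond C8-N7 drops to a single bond, and C3-C1 drops to a single bond as well. The approach treated is the endo one, and the reacting atoms make a ring of five atoms at the saddle point. Endo and exo go by the alkene's methyl group here, and not by its ether group.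

How long would the two new bonds be at the top of the path? The forecaster reasoned that the methoxy group would push the alkene's frontier orbital toward the carbon remote from oxygen. That carbon would therefore pair with the carbon end of the other molecule. The forecaster expected the carbon-oxygen contact to be the more polar of the two, and it expected that contact to be the longer one at the saddle point. It reasoned that the donor group on C1 should steady positive character growing there.

Where on the path would the saddle point stand? The forecaster argued that making two sigma bonds out of a pi bond and a dipole should release energy. It thought that this should pull the saddle point toward the starting side. It judged that the carbon-carbon distance of its own estimate should outweigh this, so its guess was a central transition state.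

How high would the climb be? The forecaster expected that counting from separated molecules without an entropy term should keep the barrier down. It reasoned that giving up the conjugation of one molecule and the pi bond of the other should cost some energy.

Now the calculation, beginning with the form of the path: the path runs in one stage.

The carbon-carbon contact comes next. The optimised saddle point has C8-C3 measuring 2.13 Å at the transition state. On that distance, the forecast of 2.20 Å for C8-C3 was 0.07 Å too long, which counts as a hit.

Then the carbon-oxygen contact. The same structure shows O9-C1 measuring 2.26 Å. The forecast of 2.40 Å for O9-C1 was 0.14 Å too long, which counts as a hit.

For scale, the end of the path matters too. There the calculation finds C8-C3 measuring 1.54 Å at the product end of the path and O9-C1 measuring 1.40 Å.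

How far has the bonding changed at the saddle point? A word on the measures: the bond orders are of Wiberg's kind, in the IAO basis and the charges are IAO charges, at B3LYP-D3(BJ)/def2-SVP. By these measures, C8-C3 stands at 40% of its change in bond order at the transition state, and O9-C1 stands at 26% of its change in bond order. The old bonds answer with a C8-N7 bond order of 1.36, a C3-C1 bond order of 1.45 and an N7-O9 bond order of 1.18. Over the new bonds, on average the two forming bonds stand at 33% of their change in bond order. As to the place of the saddle point on the path, the blind forecast that the transition state would be central does not hold: this is an early transition state.

Does charge pass between the two molecules? In the computed structure partner A has taken up 0.10 e of charge at the transition state, and partner B has given up 0.10 e of charge at the transition state.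

What remains is the energy, and a convention is needed: unless something else is named, an energy here is an electronic energy with zero-point energy at PBE0-D3(BJ)/def2-TZVP on geometries from B3LYP-D3(BJ)/def2-SVP in the gas phase, and a barrier is counted from the separated molecules. The ring closure ends with a reaction energy of -34.0 kcal/mol in electronic energy with zero-point energy between the separate, relaxed molecules of the two sides at PBE0-D3(BJ)/def2-TZVP//B3LYP-D3(BJ)/def2-SVP in the gas phase.

What does bending the two molecules into shape cost? In the split of the climb, the 16.9 kcal/mol of electronic energy to distort partner A, the 10.0 kcal/mol of electronic energy to distort partner B and the electronic interaction energy of -18.7 kcal/mol between them add up to the barrier of 8.2 kcal/mol in electronic energy above the separated molecules at B3LYP-D3(BJ)/def2-SVP in the gas phase.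

The height of the saddle point comes out as a 12.5 kcal/mol barrier in electronic energy with zero-point energy above the separated molecules at PBE0-D3(BJ)/def2-TZVP//B3LYP-D3(BJ)/def2-SVP in the gas phase. Set against this figure, the blind forecast of 13.5 kcal/mol for the barrier in electronic energy with zero-point energy above the separated molecules at PBE0-D3(BJ)/def2-TZVP//B3LYP-D3(BJ)/def2-SVP in the gas phase was 1.0 kcal/mol too high, which counts as a hit.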